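`C=C[N:9]=[N+:3]=[N-:8].Fc1cccc([C:6]#[CH:2])c1>>C=C[n:9]1[n:3][n:8][cH:2][c:6]1-c1cccc(F)c1`

`C[N:9]=[N+:3]=[N-:8].Fc1cccc([C:6]#[CH:2])c1>>C[n:9]1[n:3][n:8][cH:2][c:6]1-c1cccc(F)c1`

As drawn, from left to right, either reaction is a 1,3-dipolar cycloaddition of an azide to an alkyne.

The single change between the two structures is the group on N9: the vinyl member carries a vinyl group there, the methyl member a methyl group. Each azide is a chain of three nitrogen atoms, N9, N3 and N8, drawn with a formal positive charge on the central N3 and a formal negative charge on the terminal N8. The alkyne is the same molecule in both members: a benzene ring with a fluorine atom and, meta to it, a carbon-carbon triple bond. Of the two alkyne carbons, C6 is bonded to the ring and C2 carries a hydrogen. Two bonds form in both members, N9-C6 and N8-C2, and no bond breaks as drawn. The varied group therefore stands directly on an atom that gains a bond. The new ring has five atoms: N9, N3, N8, C2 and C6. Each product is a triazole with the fluorophenyl ring on C6 and a hydrogen on C2. The vinyl member's product has the vinyl group on N9, and the methyl member's product has the methyl group there.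

Every barrier below is an electronic energy in the gas phase; a gap is called only where it is larger than 1.0 kcal/mol; one set of geometries, from B3LYP-D3(BJ)/def2-SVP, serves both levels; either member's barrier starts from the separated molecules. The vinyl member's barrier stands at 13.5 kcal/mol and the methyl member's at 13.3 kcal/mol at B3LYP-D3(BJ)/def2-SVP; the gap, 0.2 kcal/mol, is too close to call. The vinyl member comes to a barrier of 19.9 kcal/mol at ωB97M-V/def2-TZVP, the methyl member to one of 18.8 kcal/mol: the two lie 1.1 kcal/mol apart, and the methyl member has the lower barrier. With the change of level the vinyl member's barrier moves by +6.4 kcal/mol and the methyl member's by +5.5 kcal/mol: the gap (the methyl member's barrier less the vinyl member's) goes from -0.2 kcal/mol to -1.1 kcal/mol and so moves by 0.9 kcal/mol. Across 420 counted pairs of 327 reactions in this class, by size, the median move is 6.0 kcal/mol for a barrier and 0.4 kcal/mol for a gap, and eight gaps of ten move by 0.7 kcal/mol or less; among the 226 pairs with a called gap at B3LYP-D3(BJ)/def2-SVP the order is the same at ωB97M-V/def2-TZVP for 192, the other way round for 1 and too close to call for 33; this pair is among those counted. With a further pair of the class in view, what the gap is at B3LYP-D3(BJ)/def2-SVP serves as the estimate at ωB97M-V/def2-TZVP, and eight of ten stay within 0.7 kcal/mol of that; a barrier by itself moves by 6.0 kcal/mol in the median, at least twice as far as a gap (0.4 kcal/mol); these numbers are on the change of level alone, not on how true either level is. Here the gap moves by 0.9 kcal/mol, which is beyond the allowance of 0.7 kcal/mol; too close to call at B3LYP-D3(BJ)/def2-SVP, the pair's order is called at ωB97M-V/def2-TZVP: the methyl member has the lower barrier.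

How often such an estimate holds was counted on some computed cases of the class; for further cases it may hold less often.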